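`N1c2nc3ccc(cc3cc2C=[N:8][n:7]2c1n[n:3][c:5]2-[c:6]1[cH:4]ccc[c:2]1[Cl:1])C`

The part that moves is C5-C6, the single bond between two aromatic rings, and we draw the whole molecule around it: `N1c2nc3ccc(cc3cc2C=[N:8][n:7]2c1n[n:3][c:5]2-[c:6]1[cH:4]ccc[c:2]1[Cl:1])C`. Energies and structures rest on OrbMol v2 (a neural network potential). On one side of the bond we have C5, a carbon of a triazole ring. That triazole shares the bond from N7 to its far carbon with a seven-membered ring, which holds N8, an imine carbon and an amine nitrogen, and which is fused in turn to a quinoline carrying a methyl group. On the other side we have C6, a carbon of a benzene ring, and that ring carries nothing except its chlorine. The motion is a turn about the bond that joins two aromatic rings, through the flat form. Now we look at the atoms that flank the axis on each side. Next to the axis, C2 bears a chlorine, C4 bears a hydrogen, N7 belongs to a fused ring and N3 is bare. We also mark N8, bonded to N7, as the atom of the fused block that reaches toward the benzene edge.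

The drawing leaves several things open. How far apart do the two ring planes sit at rest? Which edge of the benzene ring meets which side of the triazole at the top? How tight do the contacts get on each edge? Does C5-C6 stretch, or does the angle at C5 open? How much energy does the passage cost, and does the molecule return to its starting level?

We take the turning first. The twist of one ring against the other is about 60° at the outset, 2° at the top and about 65° at the finish. Next we fix the orientation. At the top N7 faces C4 and N3 faces C2. At the top the torsion angle N7-C5-C6-C2 comes to 176°. Then we read the contacts, edge by edge. Where N7 passes C4, N8···H4 closes to 2.13 Å at the top. On the edge where N3 faces C2, the closest contact at the top is N3···Cl1 at 2.88 Å. After that we check the axis and the angle beside it. At the outset C5-C6 is 1.47 Å, at the top 1.48 Å, at the finish 1.47 Å. The angle N7-C5-C6 reads 127° at the top, against 124° at the outset and 124° at the finish. We note what stands behind these geometries. The potential stands in for ωB97M-V in def2-TZVPD. Now we move to the energy column on the board. Gas-phase electronic energy is meant, counted from the first minimum. For the passage we write down a barrier of 7.6 kcal/mol. The path was followed from one starting conformer. The end lies at 0.8 kcal/mol against the start, which counts as level. The passage with N7 facing C2 was not computed.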